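Let us begin with what the forecaster could see, and what not. It had the two drawn structures, the list of bonds that change, and the level and medium of the calculation; it had no number of the calculation at all. We put the same thing on the board: `C[CH:4]([CH:7]=O)[C:3]1(C)C[C:9]1(C)C>>C/[CH:4]=[C:3](/C)C[C:9](C)(C)[CH:7]=O`.

We read the drawing together. In the reactant `C[CH:4]([CH:7]=O)[C:3]1(C)C[C:9]1(C)C` there is a three-membered ring that holds C3 and C9. C9 carries two methyl groups, C3 carries one methyl group and the side chain carbon C4, and C4 bears a methyl group and the formyl carbon C7. In the product `C/[CH:4]=[C:3](/C)C[C:9](C)(C)[CH:7]=O` the ring is gone. C9-C3 breaks, C7-C4 breaks, and C9-C7 forms, so the formyl group sits on C9 in the product. C3-C4 rises to a double bond. The four reacting atoms C4, C3, C9 and C7 make a ring of four at the saddle point.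

Now the forecast. The forecaster reasoned that a formyl carbon partly bonded to two atoms at once in a four-membered array would overlap poorly, so a costly step was expected. It thought that the methyl groups at both ends of the ring bond would help those carbons carry whatever radical or charge character develops on stretching, and that the formyl group would do the same for C7. The forecaster judged that these effects would ease the climb and that they would leave the basic penalty of the four-centre arrangement in place. On the position of the saddle point, the forecaster argued that opening the ring should release energy, which should push the saddle point toward the reactant side. It reasoned also that two bonds would have to give before the one new bond could pay back, so both breaking bonds should be stretched alike and by a good deal. Weighing the two arguments, the forecaster concluded that the transition state would be central.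

What does the geometry look like? The calculation gives C9-C3 at 2.13 Å and C7-C4 at 1.67 Å and C9-C7 at 2.01 Å at the transition state. Setting the two breaking bonds side by side, C7-C4 at the transition state, 1.67 Å, is shorter than C9-C3, 2.13 Å. For how much bonding each contact carries we need a convention: the bond orders are of Wiberg's kind, in the IAO basis and the charges are IAO charges, at B3LYP-D3(BJ)/def2-SVP on the data set's geometries. The calculation then gives C9-C3 with a bond order of 0.23 at the transition state, C7-C4 with a bond order of 0.74 and C9-C7 with a bond order of 0.53. The bond that turns into the alkene appears as C3-C4 with a bond order of 1.13. On how far each breaking bond has come: C9-C3 has made 75% of its change in bond order, and C7-C4 has made 25% of its change in bond order. For the new bond, C9-C7 has made 55% of its change in bond order. Over the set, on average the three forming and breaking bonds stand at 52% of their change in bond order. The charges at the two ends of the ring bond come out as -0.03 e on C9 and 0.19 e on C3.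

Now we ask how high the saddle point stands, and for that we fix our terms: unless something else is named, an energy here is an electronic energy at B3LYP-D3/TZVP in the gas phase, and a barrier is counted from the reactant as the data set optimised it on its own. Bond orders and charges are ours, at B3LYP-D3(BJ)/def2-SVP on the geometries of the RGD1 data set; the energies are that set's own, at B3LYP-D3/TZVP; the set assigned the saddle point to this reaction with a trained classifier, and it reports no path followed from it at a DFT level. The data set lists this step in the opposite direction: the side told here as the reactant is the one that it lists as the product, and the barrier told here is counted from the data set's own energies of the saddle point and of that side.

The calculation gives a barrier of 58.6 kcal/mol in electronic energy at B3LYP-D3/TZVP in the gas phase (above the reactant as the data set optimised it on its own). Between the two sides it gives a reaction energy in electronic energy at B3LYP-D3/TZVP in the gas phase (between the molecules of the two sides, each as the data set optimised it on its own) that comes to -9.0 kcal/mol. For the way back it gives a reverse barrier in electronic energy at B3LYP-D3/TZVP in the gas phase (above the product as the data set optimised it on its own) that comes to 67.6 kcal/mol.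

We go through the verdicts item by item. On the ring bond: the blind forecast of 2.15 Å for C9-C3 at the transition state is 0.02 Å longer than the calculated value and counts as a hit. On the bond between the formyl carbon and C4: the forecast of 2.10 Å for C7-C4 is 0.43 Å longer than the calculated value. On the place of the saddle point: the blind forecast that the transition state would be central holds: this is a central transition state. On the height of the climb: the blind forecast of 49.0 kcal/mol for the barrier in electronic energy at B3LYP-D3/TZVP in the gas phase (above the reactant as the data set optimised it on its own) lies 9.6 kcal/mol under the calculated value.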